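Let us start with the drawing: `c1ccc([C:7]#[N+:1][S-:3])cc1.FC(F)(F)C[C:8]#[CH:4]>>FC(F)(F)C[c:8]1[c:7](-c2ccccc2)[n:1][s:3][cH:4]1`. On the left stands `[S-:3][N+:1]#[C:7]c1ccccc1`, with a phenyl group on C7, then N1, then S3 at the end of the chain. Its partner, `[CH:4]#[C:8]CC(F)(F)F`, is a terminal alkyne: C4 carries a hydrogen, and C8 carries a methylene group, which in turn bears a trifluoromethyl group. In the other member the partner is `[CH:4]#[C:8]CCCC`, and the same methylene bears a propyl group. Two new bonds form, C7-C8 and S3-C4, and the ring closes to `FC(F)(F)C[c:8]1[cH:4][s:3][n:1][c:7]1-c1ccccc1` in one member and `CCCC[c:8]1[cH:4][s:3][n:1][c:7]1-c1ccccc1` in the other. The varied group sits on no atom that takes a new bond: the methylene stands between it and C8.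

So what can a group out there do? How high is the barrier in each member, does either forming bond feel the change, and where does each step end? Let us fix our terms for the energies. Here the level is ωB97M-V/def2-TZVP//B3LYP-D3(BJ)/def2-SVP in the gas phase, energies are told in electronic energy and a barrier is measured from the separated molecules, save where something else is named. In the calculation, from the trifluoromethyl member to the propyl member the barrier in electronic energy above the separated molecules at ωB97M-V/def2-TZVP//B3LYP-D3(BJ)/def2-SVP in the gas phase goes up by 1.3 kcal/mol, from 11.0 kcal/mol to 12.3 kcal/mol.

Now we go to the saddle points, and for those we need one more convention: the bond orders are of Wiberg's kind, in the IAO basis and the charges are IAO charges, at B3LYP-D3(BJ)/def2-SVP. Where on the path do they stand? The transition state is early in both members. The varied group hangs off the methylene on C8, so we take C7-C8 and then S3-C4. Has one of the two bonds come further in the trifluoromethyl member? At the transition state of the trifluoromethyl member, S3-C4 and C7-C8 are about equally far along. And in the propyl member? At the transition state of the propyl member, S3-C4 and C7-C8 are about equally far along. Setting the two members side by side, the two members are about the same in the mean share of their change in bond order that the two forming bonds have made, the charge on C7, the charge on S3, the charge on C8 and the synchronicity, all at the transition state.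

What charge sits on C4, the alkyne end that carries the hydrogen? The charge on C4 at the transition state of the trifluoromethyl member, -0.19 e, is more positive than that at the transition state of the propyl member, -0.22 e.

Where does each step end? The reaction energy in electronic energy between the separate, relaxed molecules of the two sides at ωB97M-V/def2-TZVP//B3LYP-D3(BJ)/def2-SVP in the gas phase for the propyl member, -84.4 kcal/mol, is higher than that for the trifluoromethyl member, -86.6 kcal/mol.

One more look at the two barriers: the barrier in electronic energy above the separated molecules at B3LYP-D3(BJ)/def2-SVP in the gas phase for the trifluoromethyl member, 7.5 kcal/mol, and that for the propyl member, 8.4 kcal/mol, are about the same.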